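`Fc1ccc([C:2]#[N+:5][O-:6])cc1.C[C:4](Br)=[CH2:7]`

Let us put the two molecules on the board as drawn and look at what sits on the reacting atoms. On the left we write `Fc1ccc([C:2]#[N+:5][O-:6])cc1`, the same molecule in all six members. Its carbon C2 carries a fluorophenyl ring and is joined to N5, and N5 is joined to O6. The drawing puts a formal positive charge on N5 and a formal negative charge on O6.

On the right stands a double bond between C4 and C7. C7 is a plain methylene end. C4 carries a methyl group and one further group, and that further group is the one thing that varies. In `C[C:4](Br)=[CH2:7]` it is a bromine atom; the other members are the formyl, fluoro, methyl, chloro and trifluoromethyl members. The methyl member has two methyl groups on C4.

What do all six share? For the bromo member, the whole change is `Fc1ccc([C:2]#[N+:5][O-:6])cc1.C[C:4](Br)=[CH2:7]>>C[C@:4]1(Br)[C:2](c2ccc(F)cc2)=[N:5][O:6][CH2:7]1`. Two bonds form, C2-C4 and O6-C7, while C2-N5 drops from a triple to a double bond and C4-C7 drops to a single bond. At the transition state the reacting atoms form a ring of five atoms. In the drawn product, `C[C@@:4]1(Br)[CH2:7][O:6][N:5]=[C:2]1c1ccc(F)cc1`, C4 is a ring carbon bonded to C2, and it still holds its methyl group and the varied group. C7 is the ring methylene bonded to O6.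

The variation sits directly on a reacting atom, then, and one bond away from the new bond C2-C4. How do the members sort as drawn? The ring size and the two new bonds stay the same throughout, and the difference lies in the atom that C4 holds. In the bromo, fluoro and chloro members a halogen atom is bonded to C4. In the methyl, trifluoromethyl and formyl members a carbon atom is bonded to C4. That carbon has single bonds alone in the methyl and trifluoromethyl groups, and it has a double bond to oxygen in the formyl group.

How high are the barriers, and which other quantity changes from member to member along with them? We fix the convention on the board: what follows is electronic energy at ωB97M-V/def2-TZVP on geometries from B3LYP-D3(BJ)/def2-SVP in the gas phase wherever nothing else is named, with each barrier counted from the separated molecules.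

Take the bromo and formyl members side by side: the barrier in electronic energy above the separated molecules at ωB97M-V/def2-TZVP//B3LYP-D3(BJ)/def2-SVP in the gas phase for the bromo member, 16.4 kcal/mol, is higher than that for the formyl member, 11.8 kcal/mol. The chloro and trifluoromethyl members make the next pair, where the barrier in electronic energy above the separated molecules at ωB97M-V/def2-TZVP//B3LYP-D3(BJ)/def2-SVP in the gas phase for the trifluoromethyl member, 14.4 kcal/mol, is lower than that for the chloro member, 17.8 kcal/mol. In the remaining pair, the barrier in electronic energy above the separated molecules at ωB97M-V/def2-TZVP//B3LYP-D3(BJ)/def2-SVP in the gas phase for the methyl member, 17.2 kcal/mol, is lower than that for the fluoro member, 18.8 kcal/mol. Over all six, the calculation finds a range of 7.0 kcal/mol between the lowest and the highest value of the barrier in electronic energy above the separated molecules at ωB97M-V/def2-TZVP//B3LYP-D3(BJ)/def2-SVP in the gas phase in the series.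

Now we look inside the saddle point, and we write one more convention on the board: charges are IAO charges and bond orders are Wiberg bond orders in the IAO basis, at B3LYP-D3(BJ)/def2-SVP. Where on the path does the saddle point stand? The transition state is early in all six members. How far have the new bonds come? The two forming bonds have made 30% of their change in bond order on average at the transition state of the bromo member. Beside it we write the formyl member, where the two forming bonds have made 31% of their change in bond order on average at the transition state of the formyl member.

How evenly do the two new bonds change? The members with a halogen on C4 come out with a synchronicity of 1.00 at the transition state of the bromo member, a synchronicity of 0.93 at the transition state of the fluoro member and a synchronicity of 0.97 at the transition state of the chloro member. The members with carbon on C4 come out with a synchronicity of 0.97 at the transition state of the methyl member, a synchronicity of 0.87 at the transition state of the formyl member and a synchronicity of 0.97 at the transition state of the trifluoromethyl member. O6-C7 and C2-C4 are about equally far along at the transition state of the trifluoromethyl member.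

Next we take the atom that holds the varied group. With a halogen there, the optimised structures have a charge of -0.05 e on C4 at the transition state of the bromo member, a charge of 0.26 e on C4 at the transition state of the fluoro member and a charge of -0.01 e on C4 at the transition state of the chloro member. With carbon there, they have a charge of 0.01 e on C4 at the transition state of the methyl member, a charge of -0.06 e on C4 at the transition state of the formyl member and a charge of -0.08 e on C4 at the transition state of the trifluoromethyl member. Does the charge on C4 at the transition state go along with the barrier?

Among the six members, in every pair that differs in both, the lower barrier in electronic energy above the separated molecules at ωB97M-V/def2-TZVP//B3LYP-D3(BJ)/def2-SVP in the gas phase goes with the more negative charge on C4 at the transition state; in two further pairs the barrier differs though that charge does not.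

We turn to C7, the methylene end of the double bond. In the members with a halogen on C4 we write down a charge of -0.24 e on C7 at the transition state of the bromo member, a charge of -0.28 e on C7 at the transition state of the fluoro member and a charge of -0.25 e on C7 at the transition state of the chloro member. In the members with carbon on C4 we write down a charge of -0.25 e on C7 at the transition state of the methyl member, a charge of -0.20 e on C7 at the transition state of the formyl member and a charge of -0.22 e on C7 at the transition state of the trifluoromethyl member. Does the charge on C7 at the transition state go along with the barrier?

Among the six members, in every pair that differs in both, the lower barrier in electronic energy above the separated molecules at ωB97M-V/def2-TZVP//B3LYP-D3(BJ)/def2-SVP in the gas phase goes with the less negative charge on C7 at the transition state; in three further pairs the barrier differs though that charge does not.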